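The reactant end of the path holds a single molecule, and the step as drawn is `CC(C)C[C:5]1([C:6](=O)[N:4]=[N+:8]=[N-:3])CC1>>CC(C)C[C:5]1([N:4]=[C:6]=O)CC1.[N:8]#[N:3]`. As drawn, from left to right, this step is a Curtius rearrangement.

The molecule has a three-membered carbon ring. One ring carbon, C5, carries an isobutyl group and the carbonyl carbon C6. C6 bears an oxygen and N4, and N4 opens a chain of three nitrogen atoms, N4, N8 and N3, with a formal positive charge on N8 and a formal negative charge on N3.

Which bonds have to change? On the left of the arrow N4 is bonded to C6 and N8; on the right it is bonded to C6 and C5. C5 is bonded to C6 on the left and to N4 on the right. So C5-N4 forms and C5-C6 breaks: the ring carbon changes partner. N4-N8 breaks too, and N8 and N3 leave as dinitrogen, with N8-N3 drawn as a triple bond. C6-N4 rises to a double bond, which gives the isocyanate group. The isobutyl group, the ring and the oxygen on C6 appear on both sides of the drawing.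

How high is the summit between the two sides? Here, what follows is electronic energy at B3LYP-D3(BJ)/def2-SVP in the gas phase wherever nothing else is named, with each barrier counted from the minimum at the reactant end of the path. The climb comes out as a 38.5 kcal/mol barrier in electronic energy above the minimum at the reactant end of the path at B3LYP-D3(BJ)/def2-SVP in the gas phase, beside a 30.6 kcal/mol barrier in electronic energy above the minimum at the reactant end of the path at ωB97M-V/def2-TZVP//B3LYP-D3(BJ)/def2-SVP in the gas phase.

Where on the path does that summit stand? From here on, bond orders serve to describe each changing bond, and by bond order is meant the Wiberg bond order in the IAO basis, by charge the IAO charge. The transition state lies at 23% of the stretch of the path in which the bonds change, and judged by how far the bond changes have come, the transition state is early.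

Which of the breaking and forming bonds has moved at the transition state? At the transition state, N4-N8 is further along than C5-N4, and at the transition state, C5-C6 is less advanced than N4-N8.

Where do the atoms around the ring carbon and the nitrogen chain stand in this region of the path? The three bonds to look at are C5-N4, C5-C6 and N4-N8, and one structure holds all three. At 26% of the stretch of the path in which the bonds change the electronic energy at B3LYP-D3(BJ)/def2-SVP in the gas phase is 38.1 kcal/mol above the minimum at the reactant end of the path, with C5-N4 at 2.12 Å (bond order 0.20), C5-C6 at 1.58 Å (0.75), N4-N8 at 1.83 Å (0.41).

How many stages does the path have? The path has a single stage.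

Do the bonds change together or one after the other? The pair at the ring carbon comes up for a start, the new link and the old one. Along the path C5-C6 and C5-N4 change together. As for the bond inside the nitrogen chain, along the path N4-N8 changes before C5-C6, and along the path C5-N4 lags behind N4-N8.

Where along the stretch does each of the three bonds pass the midpoint of its change? N4-N8 reaches half of its change at 16% of the stretch of the path in which the bonds change; C5-C6 reaches half of its change at 45% of that stretch; C5-N4 reaches half of its change at 47% of that stretch.

What is there to see on the other side of the stretch? The same three bonds are in view once more, with the ring carbon, C6, N4 and N8 as the atoms to look at.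

At 99% of the stretch of the path in which the bonds change the electronic energy at B3LYP-D3(BJ)/def2-SVP in the gas phase is 27.6 kcal/mol below the minimum at the reactant end of the path, with C5-N4 at 1.49 Å (bond order 0.89), C5-C6 at 2.13 Å (0.05), N4-N8 at 2.74 Å (0.01).

At 99% of that stretch the path is not yet at its end: the energy there lies 17.3 kcal/mol above the minimum at the product end of the path. The calculation finds a reaction energy in electronic energy between the minima at the two ends of the path at B3LYP-D3(BJ)/def2-SVP in the gas phase that comes to -44.9 kcal/mol. This step's reaction energy is better taken from ωB97M-V/def2-TZVP, which on the same geometries gives -52.9 kcal/mol.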